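Two bonds have to be made in `N#C[C:4]#[N+:5][O-:6].N#C[C:8]1=[CH:7]CCC1>>N#C[C:4]1=[N:5][O:6][C@@:8]2(C#N)CCC[C@@H:7]12`: C4-C7 and O6-C8. Nothing is drawn as breaking outright. C4-N5 drops to a double bond from the triple bond of the nitrile oxide, and C7-C8 drops to a single bond from the ring double bond.

Look at the two partners on the left. The nitrile oxide `N#C[C:4]#[N+:5][O-:6]` is a chain: a cyano group on C4, C4 joined to N5, N5 joined to O6. As drawn, N5 carries a plus charge and O6 a minus charge. The alkene `N#C[C:8]1=[CH:7]CCC1` is a five-membered carbon ring with its double bond at C7-C8. C8 bears a cyano group of its own, C7 bears one hydrogen, and the other three ring atoms are methylene groups.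

The ends of the chain are C4 and O6, and the ends of the alkene double bond are C7 and C8. C4 goes to C7, the carbon with the hydrogen, and O6 goes to C8, the carbon with the cyano group. The result is a new ring through C4, N5, O6, C8 and C7, fused to the carbon ring along C7-C8. In the drawn product N5 and O6 carry no formal charge, and C4 keeps its cyano group. C8 is now bonded to O6, C7, a ring methylene and its cyano group. C7 keeps its hydrogen and is bonded to C4, C8 and a ring methylene. Both are stereocentres in the drawn product. No hydrogen moves and no atom leaves: every atom on the left is found on the right.

The practical question is how high the barrier to this ring closure stands.

Energies are electronic, at B3LYP-D3(BJ)/def2-SVP; the barrier is counted from the complex of the two partners; each number in a solvent rests on single points at the gas-phase geometries and is set against the gas phase; 0.5 kcal/mol or less counts as about the same. The calculation gives this ring closure a barrier of 14.4 kcal/mol in the gas phase. At the saddle point the reacting atoms C4, N5, O6, C8 and C7 form a ring of five atoms. In the conductor-like model acetonitrile lowers the barrier by 0.4 kcal/mol and toluene lowers it by 0.2 kcal/mol: both count as about the same as in the gas phase. The three methylene groups of the carbon ring carry through untouched as drawn. In SMD acetonitrile lowers the barrier by 0.1 kcal/mol and toluene raises it by 0.4 kcal/mol: both count as about the same as in the gas phase. Between the conductor-like model and SMD the barrier differs most for toluene: by 0.6 kcal/mol, SMD's being the higher. The charges are IAO charges. The labelled atoms are C4, N5 and O6 of the nitrile oxide and C7 and C8 of the alkene; at them C4-C7 and O6-C8 form, C4-N5 drops to a double bond, and C7-C8 drops to a single bond. At the transition state the labelled atoms bear 0.15 e less charge, signs aside, than at the reactant end of the path. Of every 100 steps computed alike whose labelled atoms bear over 0.10 e less charge, signs aside, at the transition state, acetonitrile in the conductor-like model lowers the barrier in 31, leaves it about the same in 36 and raises it in 33: this step is one of the 36 with about the same barrier; in SMD acetonitrile leaves this step's barrier about the same.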